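Student: Can you walk me through how this diazo compound and this nitrile join into a ring?

Tutor: Gladly. We start at the reactant end of the path, with the two molecules as drawn: `CC(=O)[CH:4]=[N+:9]=[N-:6].COC(=O)[C:5]#[N:8]>>COC(=O)[C:5]1=[N:8][N:6]=[N:9][C@H:4]1C(C)=O`. As drawn, from left to right, this step is a 1,3-dipolar cycloaddition of a diazo compound to a nitrile.

Let us read the two partners atom by atom. In the diazo compound, the carbon C4 carries one hydrogen and an acetyl group, and it is doubly bonded to N9. N9 bears the formal positive charge, and the terminal atom N6 bears the formal negative charge. The chain C4, N9, N6 thus runs through three atoms. In the nitrile, the carbon C5 carries the ester group and is triply bonded to N8.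

Now read the product side. Its ring holds five atoms. Go round it: C4 to C5, C5 to N8 by a double bond, N8 to N6, N6 to N9 by a double bond, and N9 back to C4. Two bonds form, C4-C5 and N6-N8. C4-N9 drops to a single bond. C5-N8 is triple in the nitrile and double in the ring. The formal charges on N9 and N6 are gone, for the product is drawn with none. Nothing leaves: the acetyl group and the hydrogen stay on C4, the ester group stays on C5, and every atom of both molecules stands in the one product. C4 is drawn there with a defined configuration. Keep these labels at hand from here on.

Now for the calculation, and its conventions come with it. For the energies, unless something else is named, an energy here is an electronic energy at B3LYP-D3(BJ)/def2-SVP in the gas phase, and a barrier is counted from the complex of the two partners. As for the bonds, bond orders are Wiberg bond orders in the IAO basis and charges are IAO charges. Along the path the bonds change in one stage.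

Take the pairs of atoms that must join, C4 with C5 and N6 with N8. 24% into the stretch of the path in which the bonds change, the electronic energy at B3LYP-D3(BJ)/def2-SVP in the gas phase stands at 20.4 kcal/mol above the complex of the two partners; C4-C5 is 2.20 Å long (bond order 0.21), N6-N8 is 2.37 Å long (0.14).

Where does the transition state lie? The transition state lies at 41% of the stretch of the path in which the bonds change.

How high does it stand? The calculation gives a 24.9 kcal/mol barrier in electronic energy above the complex of the two partners at B3LYP-D3(BJ)/def2-SVP in the gas phase. Beside it stands a 26.1 kcal/mol barrier in electronic energy above the complex of the two partners at ωB97M-V/def2-TZVP//B3LYP-D3(BJ)/def2-SVP in the gas phase.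

How far have the bond changes come there? Judged by how far the bond changes have come at the transition state, 38% on average (under 40% early, over 60% late), the transition state is early; the per cent of the stretch says where it lies on the way, which is another measure.

Look once more at the same pairs, C4 with C5 and N6 with N8. 76% into the stretch of the path in which the bonds change, the electronic energy at B3LYP-D3(BJ)/def2-SVP in the gas phase stands at 14.1 kcal/mol above the complex of the two partners; C4-C5 is 1.56 Å long (bond order 0.89), N6-N8 is 1.89 Å long (0.68).

The point at 76% of that stretch is not the path's end: its energy stands 12.0 kcal/mol above the minimum at the product end of the path. For the step as a whole, the calculation arrives at a 2.1 kcal/mol reaction energy in electronic energy between the minima at the two ends of the path at B3LYP-D3(BJ)/def2-SVP in the gas phase. This step's reaction energy is better taken from ωB97M-V/def2-TZVP, which on the same geometries gives -4.2 kcal/mol. Whether the step is uphill or downhill therefore depends on the level.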